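Look at the step as drawn: `C12C[N:2](C)CC=2C[C@H](OC(=O)C)[C@@H](OC(C)=O)C1.[CH2:3](c1ccc(cc1)F)[Br:6]>>C(O[C@H]1CC2=C(C[C@@H]1OC(=O)C)C[N+:2]([CH2:3]c1ccc(F)cc1)(C)C2)(C)=O.[Br-:6]`. Begin with what surrounds the reacting atoms. The substrate has a five-membered ring fused to a six-membered ring, the two sharing a carbon-carbon double bond, and two acetoxy groups stand on neighbouring carbons of the six-membered ring. What does N2 carry? It is a ring atom with three carbon neighbours: a methyl group and two ring methylene groups. Each of those methylene groups is joined to a carbon of the double bond. And C3? It is a methylene carbon in the fluorobenzyl bromide, bonded to Br6 and to a benzene ring that has a fluorine para to C3.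

What has to change? N2-C3 forms and C3-Br6 breaks. On the right of the arrow, N2 has four carbon neighbours and a formal positive charge, and Br6 stands alone as bromide. What happens here is a substitution of halide by a tertiary amine.

Now turn to the transition state. How long are the two bonds there? The computed structure has N2-C3 measuring 2.00 Å and C3-Br6 at 2.60 Å in the transition structure. Beside these you can set the outer pictures, with C3-Br6 measuring 1.97 Å at the path's start and an N2-C3 distance of 1.53 Å at the path's end.

How much bonding do you find in each of the two at the transition state? For the terms used here, charges and Wiberg bond orders were taken from GFN2-xTB. The computation finds an N2-C3 bond order of 0.35 at the saddle point and a C3-Br6 bond order of 0.43.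

Which partner gives electrons? The substrate has given up charge at the transition state, and the fluorobenzyl bromide has taken up charge at the saddle point.

That leaves your last question: how high is the step? For the energy, note that gas-phase electronic energy is meant, measured from the complex of both partners, unless said otherwise. Both geometries and energies were produced by OrbMol v2, which is a neural network potential. For this step the computation shows a barrier that comes to 23.5 kcal/mol. The path started from a single starting conformer. The potential imitates ωB97M-V with def2-TZVPD.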